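Look first at what sits on the reacting atoms, and you will see that the drawing already tells you a good deal. The reactant is `C=CO[C@H:2]([C:12]#[CH:10])[O:5][c:1]1[cH:9][cH:7][cH:11][cH:6][cH:4]1`. C2 is a carbon with two oxygens on it: O5, which ties it to the benzene ring through C1, and the oxygen of a vinyloxy group. C2 also carries the alkyne, C12 and the terminal carbon C10. Next to C1 in the ring lies C9, which bears a hydrogen. The product is `C=CO[CH:2]=[C:12]=[CH:10][C@H:9]1[C:1](=[O:5])[CH:4]=[CH:6][CH:11]=[CH:7]1`. What has to happen? The new bond C9-C10 forms and O5-C2 breaks. Around them, C1-O5 rises to a double bond, C2-C12 rises to a double bond, and C12-C10 drops to a double bond, so that the alkyne ends as an allene and the ring as a cyclohexadienone. Count the atoms C9, C1, O5, C2, C12 and C10: six of them close a ring at the transition state.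

What would you say with only these drawings in hand? The forecaster pictured a single cyclic transition state and expected no intermediate on the way. The forecaster reasoned that the second oxygen on C2 would steady positive charge growing there, so the breaking bond should run ahead of the forming one. It reasoned that giving up the benzene ring for a dienone and an allene should be costly, and that such a step should have its transition state toward the product side. For the height, the forecaster thought that shifts of this kind are demanding but that the oxygen on C2 should ease the cost.

Now walk the path. Two conventions before any number: unless something else is named, an energy here is an electronic energy at B3LYP-D3(BJ)/def2-SVP in the gas phase, and a barrier is counted from the minimum at the reactant end of the path, and the bond orders are of Wiberg's kind, in the IAO basis. Where do the two main bonds stand in the middle of the stretch? Watch the gap between C9 and C10 and the gap between O5 and C2 side by side: 50% into the stretch of the path in which the bonds change, the electronic energy at B3LYP-D3(BJ)/def2-SVP in the gas phase stands at 32.8 kcal/mol above the minimum at the reactant end of the path; C9-C10 is 2.20 Å long (bond order 0.31), O5-C2 is 2.06 Å long (0.31). Where is the top? Close by, for the transition state lies at 54% of the stretch of the path in which the bonds change. On the matter of position, the blind forecast that the transition state would be late does not hold: judged by how far the bond changes have come, the transition state is central.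

How high is that top? At the saddle point you find a barrier in electronic energy above the minimum at the reactant end of the path at B3LYP-D3(BJ)/def2-SVP in the gas phase that comes to 33.0 kcal/mol. A single point on the same geometry yields a barrier in electronic energy above the minimum at the reactant end of the path at ωB97M-V/def2-TZVP//B3LYP-D3(BJ)/def2-SVP in the gas phase that comes to 41.5 kcal/mol. As to the height, the blind forecast of 29.0 kcal/mol for the barrier in electronic energy above the minimum at the reactant end of the path at B3LYP-D3(BJ)/def2-SVP in the gas phase came out 4.0 kcal/mol too low.

Do the two bonds change side by side? Each has its own midpoint: O5-C2 reaches half of its change at 35% of the stretch of the path in which the bonds change, while C9-C10 reaches half of its change at 62% of that stretch. Turning to the sequence: the blind forecast that O5-C2 would change before C9-C10 along the path holds: along the path C9-C10 lags behind O5-C2.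

Is there a resting place anywhere between the two ends? The forecast that the path would run in one stage holds: the path runs in one stage.

Go on to the product end and look once again at the same two distances, now with the ring carbon C9 bound to the allene terminus: 99% into the stretch of the path in which the bonds change, the electronic energy at B3LYP-D3(BJ)/def2-SVP in the gas phase stands at 18.5 kcal/mol above the minimum at the reactant end of the path; C9-C10 is 1.60 Å long (bond order 0.88), O5-C2 is 2.47 Å long (0.04).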